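`c1coc(-c2cc[c:6]([N:8]=[N+:1]=[N-:4])[n:3]c2)n1>>c1coc(-c2cc[c:6]3[n:8][n:1][n:4][n:3]3c2)n1`

`CCCc1cc[c:6]([N:8]=[N+:1]=[N-:4])[n:3]c1>>CCCc1cc[c:6]2[n:8][n:1][n:4][n:3]2c1`

The two reactions shown share their class: either one, taken from left to right as drawn, is an azide-tetrazole ring closure.

One group is swapped between these two drawings: the oxazol-2-yl member has an oxazol-2-yl ring on its pyridine, where the propyl member has a straight propyl chain. On the left-hand side of each reaction stands a pyridine with an azide on C6, the carbon next to the ring nitrogen N3. The azide is an open chain of three nitrogens, joined to C6 through N8, with N1 in the middle and N4 at the free end. N1 carries a positive formal charge and N4 a negative one. On the right-hand side of each reaction stands a fused pair of rings: the pyridine ring now shares the C6 to N3 edge with a five-membered tetrazole ring made up of C6, N8, N1, N4 and N3. The one new bond, in both members, is N3-N4. No bond drawn on the left-hand side is gone on the right; the formal charges on N1 and N4 are. On both sides of both members, the changed group stands further off, on the ring carbon across from C6, with one ring carbon between it and N3.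

Only the level changes; the reaction energies stay electronic and in the gas phase; a difference of 1.0 kcal/mol or less is too close to call; above that, the lower reaction energy is the more negative or less positive one; the four numbers rest on the structures optimised at B3LYP-D3(BJ)/def2-SVP; both reaction energies are defined alike: the difference between the reactant and the product, each at its lowest located minimum, with the left-hand side subtracted.

The reaction energies at B3LYP-D3(BJ)/def2-SVP are 2.1 kcal/mol (the oxazol-2-yl member) and 0.7 kcal/mol (the propyl member), so that the propyl member lies 1.4 kcal/mol lower.

The oxazol-2-yl member has a reaction energy of 2.2 kcal/mol at B3LYP-D3(BJ)/def2-TZVP, the propyl member one of 0.6 kcal/mol; the propyl member's reaction energy is the lower of the two, by 1.6 kcal/mol.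

Subtracting the oxazol-2-yl member's reaction energy from the propyl member's gives the energy of a formal exchange: the propyl member's reaction forwards, the oxazol-2-yl member's backwards.

The oxazol-2-yl member's reaction energy shifts by +0.1 kcal/mol between B3LYP-D3(BJ)/def2-SVP and B3LYP-D3(BJ)/def2-TZVP; the propyl member's shifts by -0.1 kcal/mol; the difference reads -1.4 kcal/mol at B3LYP-D3(BJ)/def2-SVP and -1.6 kcal/mol at B3LYP-D3(BJ)/def2-TZVP and so changes by 0.2 kcal/mol.

Within the class (447 counted pairs from 391 reactions), a reaction energy shifts by 0.1 kcal/mol in the median, a difference by 0.1 kcal/mol (sizes only); eight in ten differences change by 0.3 kcal/mol at most; ranking is possible at B3LYP-D3(BJ)/def2-SVP for 162 pairs: at B3LYP-D3(BJ)/def2-TZVP the ranking comes out the same in 153, opposite in none, too close to call in 9; this pair was itself counted for the class.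

If a pair is a new one of this class, take the difference as it stands at B3LYP-D3(BJ)/def2-SVP and use that value at B3LYP-D3(BJ)/def2-TZVP: eight pairs out of ten stay within 0.3 kcal/mol; in 153 of the 162 ranked pairs the lower member stays the same; in this class one reaction energy alone shifts no more than a difference changes: 0.1 kcal/mol against 0.1 kcal/mol in the median; what is measured is the change of level, not the error of either level.

Held against that rule, this pair's difference changes by 0.2 kcal/mol, within the rule's 0.3 kcal/mol; the ranking is the same both times: the propyl member lies lower at B3LYP-D3(BJ)/def2-SVP and at B3LYP-D3(BJ)/def2-TZVP.

How often such an estimate holds was counted on some computed cases of the class; for further cases it may hold less often.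

With the geometries unchanged, a better level, ωB97M-V/def2-TZVP, gives reaction energies of -3.7 kcal/mol for the oxazol-2-yl member and -5.3 kcal/mol for the propyl member. In electronic energy each step is therefore downhill, not uphill.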